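How high is the barrier of this step, if one saddle point can carry so many different numbers?

Begin with the drawing: `FC(F)[CH2:4][OH:5].C/[N:7]=[CH:9]/CCC#N>>FC(F)[CH:4]=[O:5].C[NH:7][CH2:9]CCC#N`. C4 carries O5, H4 and a difluoromethyl group, and O5 carries H5. N7 carries a methyl group and is double-bonded to C9. C9 carries a chain that ends in a cyano group.

As drawn, from left to right, this step is an uncatalysed transfer of two hydrogens from an alcohol to an imine.

H4-C9 and H5-N7 form, while H4-C4 and O5-H5 break. C4-O5 rises to a double bond, and C9-N7 drops to a single bond.

From the structures alone, what might one say? The forecaster reasoned that both hydrogens should be in flight together. It reasoned that the imine nitrogen should be basic enough to help the proton across. The forecaster thought the difluoromethyl group should make the hydride less willing to leave C4. It expected the hydroxyl proton to be more acidic, but it judged the hydride effect to weigh more. The forecaster concluded that the fluorines should not bring the barrier down.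

The forecaster reasoned that turning the alcohol into an aldehyde should cost energy. It expected the difluoromethyl group to add to that cost. It expected saturating the imine to release a comparable amount. The forecaster concluded that the step should end uphill.

Now the calculation. Energies are given in electronic energy at ωB97M-V/def2-TZVP//B3LYP-D3(BJ)/def2-SVP in the gas phase and a barrier is counted from the separated molecules, unless something else is named.

Start from the bare electronic energy, where the calculation finds a barrier that comes to 30.7 kcal/mol above the separated molecules, in electronic energy at ωB97M-V/def2-TZVP//B3LYP-D3(BJ)/def2-SVP in the gas phase. The blind forecast of 37.0 kcal/mol for the barrier in electronic energy above the separated molecules at ωB97M-V/def2-TZVP//B3LYP-D3(BJ)/def2-SVP in the gas phase proved 6.3 kcal/mol too high.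

Now go from one kind of energy to the next. Zero-point energy is the vibrational energy that a molecule keeps even at absolute zero. Including it leaves a barrier that comes to 29.1 kcal/mol above the separated molecules, in electronic energy with zero-point energy at ωB97M-V/def2-TZVP//B3LYP-D3(BJ)/def2-SVP in the gas phase. Enthalpy comes next, with a barrier that comes to 28.6 kcal/mol above the separated molecules, in enthalpy at ωB97M-V/def2-TZVP//B3LYP-D3(BJ)/def2-SVP in the gas phase. Then free energy enters, with a barrier that comes to 41.1 kcal/mol above the separated molecules, in free energy (harmonic, 1 atm) at ωB97M-V/def2-TZVP//B3LYP-D3(BJ)/def2-SVP in the gas phase. The treatment of the low modes brings a barrier that comes to 42.3 kcal/mol above the separated molecules, in free energy (low modes after Grimme, 1 atm) at ωB97M-V/def2-TZVP//B3LYP-D3(BJ)/def2-SVP in the gas phase. The standard state is the last term, and it gives a barrier that comes to 39.2 kcal/mol above the separated molecules, in free energy (harmonic, 1 M) at ωB97M-V/def2-TZVP//B3LYP-D3(BJ)/def2-SVP in the gas phase. With the low modes treated as before, the same switch yields a barrier that comes to 40.4 kcal/mol above the separated molecules, in free energy (low modes after Grimme, 1 M) at ωB97M-V/def2-TZVP//B3LYP-D3(BJ)/def2-SVP in the gas phase.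

Now keep the geometries and vary the method. One set of structures, the saddle point and the minima on both sides as optimised at B3LYP-D3(BJ)/def2-SVP, gives a barrier in electronic energy above the separated molecules in the gas phase of 19.4 kcal/mol at B3LYP-D3(BJ)/def2-SVP, 20.7 kcal/mol at B3LYP-D3(BJ)/6-31G(d), 23.7 kcal/mol at ωB97X-D/def2-SVP, 28.6 kcal/mol at ωB97X-D/def2-TZVP and 30.7 kcal/mol at ωB97M-V/def2-TZVP. Take the levels one at a time. Set against B3LYP-D3(BJ)/def2-SVP, B3LYP-D3(BJ)/6-31G(d)//B3LYP-D3(BJ)/def2-SVP raises the barrier, counted from the separated molecules, by 1.3 kcal/mol; both barriers are in electronic energy in the gas phase. Then, set against B3LYP-D3(BJ)/def2-SVP, ωB97X-D/def2-SVP//B3LYP-D3(BJ)/def2-SVP raises the barrier, counted from the separated molecules, by 4.3 kcal/mol; both barriers are in electronic energy in the gas phase. And then, set against B3LYP-D3(BJ)/def2-SVP, ωB97X-D/def2-TZVP//B3LYP-D3(BJ)/def2-SVP raises the barrier, counted from the separated molecules, by 9.2 kcal/mol; both barriers are in electronic energy in the gas phase.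

Solvent comes last. Going from the gas phase to a conductor-like polarizable continuum model of acetonitrile at B3LYP-D3(BJ)/def2-SVP, in electronic energy, raises the barrier, counted from the separated molecules, by 1.8 kcal/mol. With the companion model, going from the gas phase to the SMD (solvation model based on density) continuum model of acetonitrile at B3LYP-D3(BJ)/def2-SVP, in electronic energy, raises the barrier, counted from the separated molecules, by 1.5 kcal/mol. For the second solvent, going from the gas phase to a conductor-like polarizable continuum model of toluene at B3LYP-D3(BJ)/def2-SVP, in electronic energy, moves the barrier, counted from the separated molecules, by 1.0 kcal/mol: the two values count as about the same. With its companion model, going from the gas phase to the SMD (solvation model based on density) continuum model of toluene at B3LYP-D3(BJ)/def2-SVP, in electronic energy, moves the barrier, counted from the separated molecules, by 0.8 kcal/mol: the two values count as about the same.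

Where does the step lead? The path ends with a 9.3 kcal/mol reaction energy between the minima at the two ends of the path, in electronic energy at B3LYP-D3(BJ)/def2-SVP in the gas phase. Next comes a 9.7 kcal/mol reaction energy between the minima at the two ends of the path, in electronic energy at ωB97M-V/def2-TZVP//B3LYP-D3(BJ)/def2-SVP in the gas phase. The free molecules show a 3.6 kcal/mol reaction energy between the separate, relaxed molecules of the two sides, in electronic energy at ωB97M-V/def2-TZVP//B3LYP-D3(BJ)/def2-SVP in the gas phase. The blind forecast of 4.0 kcal/mol for the reaction energy in electronic energy between the separate, relaxed molecules of the two sides at ωB97M-V/def2-TZVP//B3LYP-D3(BJ)/def2-SVP in the gas phase proved 0.4 kcal/mol too high, which counts as a hit.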